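`N/[CH:9]=[CH:1]\O.C=[CH:2][NH:5]N`

C2-C1 has to form. N5-C9 has to form. N5-C2 has to break. C1-C9 drops to a single bond in the same step. I commit to that list and check it against the structures.

`N/[CH:9]=[CH:1]\O` carries the amino group on C9 and the hydroxyl group on C1, with a double bond between those two carbons. `C=[CH:2][NH:5]N` has a methylene end double-bonded to C2, and N5 is bonded to C2 and to a second nitrogen. In `C=[CH:2][CH:1](O)[CH:9](N)[NH:5]N`, C2 is bonded to C1, C1 to C9, and C9 to N5. The methylene end is still double-bonded to C2. N5 has swapped C2 for C9. The list stands.

The reacting atoms at the saddle point form a ring of four atoms: C1, C2, N5 and C9. I fix the geometry now. The saddle point and the minima on both sides were optimised at B3LYP-D3(BJ)/def2-SVP. Every other level is a single point on those geometries.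

What is open? How high is this barrier at the geometry's own level? How far does the number differ at each of the other levels? I want the differences in hand, then the barriers.

Here is the convention for what comes: unless something else is named, an energy here is an electronic energy at B3LYP-D3(BJ)/def2-SVP in the gas phase, and a barrier is counted from the separated molecules.

I begin with the level that keeps the same basis set. Set against B3LYP-D3(BJ)/def2-SVP, B3LYP/def2-SVP//B3LYP-D3(BJ)/def2-SVP raises the barrier, counted from the separated molecules, by 6.5 kcal/mol, both in electronic energy in the gas phase.

Now I change the basis set as well. Set against B3LYP-D3(BJ)/def2-SVP, M06-2X/def2-TZVP//B3LYP-D3(BJ)/def2-SVP raises the barrier, counted from the separated molecules, by 4.0 kcal/mol, both in electronic energy in the gas phase.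

One level remains. Set against B3LYP-D3(BJ)/def2-SVP, ωB97M-V/def2-TZVP//B3LYP-D3(BJ)/def2-SVP raises the barrier, counted from the separated molecules, by 2.7 kcal/mol, both in electronic energy in the gas phase.

That settles the differences. Now the barriers, in the same order, with the geometry's own level as my reference.

My reference for this step is a barrier in electronic energy above the separated molecules at B3LYP-D3(BJ)/def2-SVP in the gas phase that comes to 52.0 kcal/mol.

The same saddle point carries a barrier in electronic energy above the separated molecules at B3LYP/def2-SVP//B3LYP-D3(BJ)/def2-SVP in the gas phase that comes to 58.4 kcal/mol.

Next I write down a barrier in electronic energy above the separated molecules at M06-2X/def2-TZVP//B3LYP-D3(BJ)/def2-SVP in the gas phase that comes to 56.0 kcal/mol.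

My last entry for this step is a barrier in electronic energy above the separated molecules at ωB97M-V/def2-TZVP//B3LYP-D3(BJ)/def2-SVP in the gas phase that comes to 54.7 kcal/mol.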